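My first look goes where the forecaster's did. The forecaster pictured a hydroxyl group travelling across the chain while a small ring closes. I keep that thought and read the structures myself.

The reactant is `C[C:9](=[O:2])/[C:6](C)=[N:4]\[CH2:1][OH:7]`. The product is `C[C:9]1([OH:7])[O:2][C:6]1(C)[N:4]=[CH2:1]`. I go through the bonds one at a time. C1-O7 breaks. C9-O7 forms. C6-O2 forms, and with it a ring of three atoms closes: C9, O2 and C6. C9-O2 drops to a single bond. C6-N4 drops to a single bond. C1-N4 rises to a double bond. Six reacting atoms take part, and at the transition state they form a ring of six atoms. That much I can read off the drawing.

Now the forecast. The forecaster reasoned that the hydroxyl oxygen would have to bridge two carbons while partly detached. It reasoned that the charge separation in such an arrangement would have nothing to stabilise it, since there would be no base and no proton relay at hand. The forecaster argued that closing a three-membered ring and giving up the conjugation of imine and ketone should add to the cost. The forecaster thought the methyl groups on C6 and C9 could not offset this. From all that, a high barrier was expected. The forecaster assumed that such a costly step would have a transition state like the product. It therefore expected a late transition state. The bond to the leaving oxygen should then already be well stretched. The ring-closing bond should then already be substantially formed.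

I commit to that picture and turn to the geometry. The calculation gives 1.54 Å for C9-O7 and 2.21 Å for C6-O2 and 2.09 Å for C1-O7 at the transition state. I want the end points for scale. The breaking bond starts as C1-O7 measuring 1.41 Å at the reactant end of the path. The ring bond ends as C6-O2 measuring 1.44 Å at the product end of the path.

Lengths are one view. I want the bonding too, and a convention comes with it: by bond order is meant the Wiberg bond order in the IAO basis, by charge the IAO charge, at B3LYP-D3(BJ)/def2-SVP. For the migrating hydroxyl, the calculation finds that C1-O7 stands at 70% of its change in bond order at the transition state, and that C9-O7 stands at 71% of its change in bond order. For the ring closure, C6-O2 stands at 15% of its change in bond order. On the sequence, along the path C6-O2 lags behind C1-O7, and along the path C9-O7 changes before C6-O2. Still, the path runs in one stage. As an overall figure, on average the three forming and breaking bonds stand at 52% of their change in bond order at the transition state.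

What about the carbonyl oxygen, which has to close the ring? The calculation gives O2 with a charge of -0.41 e at the reactant end of the path and then O2 with a charge of -0.63 e at the transition state.

Now I need the height. The convention for it: the level is ωB97M-V/def2-TZVP//B3LYP-D3(BJ)/def2-SVP in the gas phase and the energies are given in electronic energy, unless something else is named; a barrier is counted from the minimum at the reactant end of the path. The calculation gives a barrier of 46.3 kcal/mol in electronic energy above the minimum at the reactant end of the path at ωB97M-V/def2-TZVP//B3LYP-D3(BJ)/def2-SVP in the gas phase.

Time to go through the items one by one. On the barrier: the blind forecast of 42.0 kcal/mol for the barrier in electronic energy above the minimum at the reactant end of the path at ωB97M-V/def2-TZVP//B3LYP-D3(BJ)/def2-SVP in the gas phase came out 4.3 kcal/mol too low. On the place of the transition state along the path: the blind forecast that the transition state would be late does not hold: the transition state is central. On the ring-closing bond: the blind forecast of 1.85 Å for C6-O2 at the transition state came out 0.36 Å too short. On the bond to the leaving oxygen: the forecast of 2.05 Å for C1-O7 came out 0.04 Å too short, which counts as a hit.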